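4-pyridyl member: `C[C:6](=[O:8])[C@@H:7](c1ccncc1)[SiH:3](C)C>>C/[C:6]([O:8][SiH:3](C)C)=[CH:7]\c1ccncc1`

2-pyridyl member: `C[C:6](=[O:8])[C@H:7](c1ccccn1)[SiH:3](C)C>>C/[C:6]([O:8][SiH:3](C)C)=[CH:7]\c1ccccn1`

Taken from left to right as drawn, the one reaction is a 1,3-shift of a silyl group from carbon to oxygen and so is the other.

What stays the same in the 4-pyridyl member and the 2-pyridyl member is the set of four atoms whose bonds change: Si3, C7, C6 and O8. On the left-hand side of each reaction, C6 carries a methyl group, is double-bonded to O8 and is joined to C7. C7 carries one hydrogen, the pyridyl ring and Si3, and Si3 carries two methyl groups and one hydrogen. The right-hand side of each reaction has a new bond, Si3-O8, and Si3-C7 is lost. C7-C6 rises to a double bond, and C6-O8 drops to a single bond. The one group changed is the pyridyl ring, and what differs is where its nitrogen stands. On both sides of both reactions, the ring is bonded directly to C7, one of the atoms whose bonds change. In the 4-pyridyl member, the ring nitrogen stands opposite the ring carbon bonded to C7, four bonds from C7. In the 2-pyridyl member, the ring nitrogen stands next to that ring carbon, two bonds from C7.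

Two reaction energies within 1.0 kcal/mol of each other are too close to call; otherwise the more negative one is named as the lower; the reaction energies compared are electronic ones, from the single level B3LYP-D3(BJ)/def2-SVP; one definition serves both members: right-hand side less left-hand side, taken between the reactant and the product, each at its lowest located minimum; in the solvent model no structure is relaxed again: reactants and products stand as optimised in the gas phase. Taken in the gas phase, the reaction energy is -8.4 kcal/mol in the 4-pyridyl member's case and -9.7 kcal/mol in the 2-pyridyl member's; the difference comes to 1.3 kcal/mol, and the lower value belongs to the 2-pyridyl member. The reaction energies in a conductor-like polarizable continuum model of acetonitrile are -6.9 kcal/mol (the 4-pyridyl member) and -8.5 kcal/mol (the 2-pyridyl member): the 2-pyridyl member is lower in reaction energy by 1.6 kcal/mol. On paper, the 2-pyridyl member's reaction forwards and the 4-pyridyl member's backwards add up to an exchange, whose energy is the 2-pyridyl member's reaction energy less the 4-pyridyl member's. Between the gas phase and the conductor-like model of acetonitrile the shifts in reaction energy are +1.5 kcal/mol for the 4-pyridyl member, +1.2 kcal/mol for the 2-pyridyl member; the difference reads -1.3 kcal/mol in the gas phase and -1.6 kcal/mol in the conductor-like model of acetonitrile and so changes by 0.3 kcal/mol. From 185 reactions of this class 196 pairs were formed and counted: one reaction energy shifts by 1.9 kcal/mol and a pair's difference by 0.4 kcal/mol (median sizes); in eight pairs out of ten the difference changes by 0.7 kcal/mol at most; 145 pairs can be ranked in the gas phase, and in the conductor-like model of acetonitrile the ranking is unchanged in 135, reversed in none and lost, as too close, in 10; that count includes this pair. In the case of one more pair from this class, the difference in the gas phase is kept as the estimate in the conductor-like model of acetonitrile, with 0.7 kcal/mol either way covering eight cases out of ten; of the 145 ranked pairs the ranking survives in 135; for a single reaction energy the median shift is 1.9 kcal/mol, two times the difference's 0.4 kcal/mol or more; the accuracy of the continuum model is not what these counts test. In this pair the difference changes by 0.3 kcal/mol, within the rule's 0.7 kcal/mol; in the gas phase as in the conductor-like model of acetonitrile, the lower reaction energy belongs to the 2-pyridyl member.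

How often such an estimate holds was counted on some computed cases of the class; for further cases it may hold less often.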